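In `N#C[C@@H:9]1[C:1](=O)[CH:5]=[C:6]1c1ccc(C(F)(F)F)cc1>>N#C/[CH:9]=[C:6](/c1ccc(C(F)(F)F)cc1)[CH:5]=[C:1]=O`, how does the ring come apart, and what barrier goes with the step?

Let us begin with the groups, reading the labels on the left-hand structure. C9 is a saturated ring carbon that bears a cyano group and one hydrogen, and it is drawn with a defined configuration. One of its ring neighbours is C1, the carbonyl carbon, which bears the ketone oxygen. Its other ring neighbour is C6, which bears a phenyl ring with a trifluoromethyl group at the para position. C5 bears one hydrogen, stands between C1 and C6, and is joined to C6 by the double bond of the ring. The ring of the reactant has four members, all of them carbon.

The step drawn here, read from left to right, is an electrocyclic ring opening of a cyclobutenone to a vinylketene.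

Now take the bonds. C1-C9 breaks, and this bond joins the carbon with the cyano group to the carbonyl carbon. Nothing new joins two atoms that were apart in the reactant: the other three changes are changes of order between atoms already bonded. C1-C5 rises to a double bond. C6-C9 rises to a double bond. C5-C6 drops to a single bond. The carbon-oxygen bond at C1 is drawn double on both sides, and the aryl ring, the cyano group and the hydrogens remain on the carbons that bore them.

In the product these carbons form an open chain. C1 is now the ketene carbon, bonded to oxygen and C5 alone. C9 is an alkene carbon and no longer a stereocentre, with its cyano group drawn on the same side of the new double bond as C5 and opposite the aryl ring.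

Both barriers count from the minimum at the reactant end of the path, at B3LYP-D3(BJ)/def2-SVP, with geometries and harmonic frequencies of that level, as an ideal gas at 298.15 K and 1 atm; in this class one molecule passes through the saddle point. The Gibbs free energy of activation is the electronic barrier plus the changes in zero-point energy and thermal enthalpy, plus the entropy term, which is minus the temperature times the change in entropy. The barrier goes from 21.2 kcal/mol in electronic energy to 20.2 kcal/mol in free energy: by -1.0 kcal/mol. Over 96 counted reactions of the class: a median of -1.4 kcal/mol, -2.0 kcal/mol to -1.0 kcal/mol for four in five; here it lies at the upper end of that range. Taking 1.4 kcal/mol off the electronic barrier of each of these reactions gave the one in free energy to within 0.6 kcal/mol in at least four cases in five: the margin to keep. What the median correction gives here, 19.8 kcal/mol, misses the computed 20.2 kcal/mol by 0.4 kcal/mol: inside the margin.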